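In `CC(C)O[C@H:9]1[CH2:2][C@@H:11]2[CH:5]=[CH:6][C@H:3]1[CH:1]=[CH:4]2>>CC(C)O[CH:9]=[CH2:2].[cH:11]1[cH:5][cH:6][cH:3][cH:1][cH:4]1` the bonds to be broken are C11-C2 and C3-C9, and no pair of atoms that is unbonded in the reactant is bonded on the product side. The step drawn here, read from left to right, is a retro-Diels-Alder loss of an alkene from a bicyclooctadiene to an arene. The reactant, `CC(C)O[C@H:9]1[CH2:2][C@H:11]2[CH:4]=[CH:1][C@@H:3]1[CH:6]=[CH:5]2`, has two bridgehead carbons, C3 and C11, each bearing one hydrogen. They are linked by three two-carbon bridges: a saturated one made of C9 and C2, and two alkene bridges, C5-C6 and C1-C4. C9 carries an isopropoxy group through oxygen, and C2 is a methylene carbon. Of the four carbons at the breaking bonds, C9 alone carries a substituent outside the ring skeleton. C3-C9 is the breaking bond at the oxygen-bearing carbon, and C11-C2 is the breaking bond at the methylene carbon. The saturated bridge becomes `[CH2:2]=[CH:9]OC(C)C`, isopropyl vinyl ether, in which C9-C2 rises to a double bond and C2 is the terminal methylene end. The six remaining ring carbons, C11, C5, C6, C3, C1 and C4, make up `[cH:11]1[cH:5][cH:6][cH:3][cH:1][cH:4]1`, benzene. C11-C5, C11-C4, C6-C3 and C3-C1 are drawn as single bonds in the reactant, and C5-C6 and C1-C4 as double bonds; on the product side each of them is a ring bond of the arene. The level is B3LYP-D3(BJ)/def2-SVP in the gas phase, for geometries and harmonic frequencies too; throughout this class one molecule becomes two; both reaction energies are taken between the separate, relaxed molecules of the two sides, the reactant side's energy being taken off the product side's; 298.15 K, every species an ideal gas at 1 atm. For this step the calculation gives a reaction energy of -9.4 kcal/mol in electronic energy and of -24.3 kcal/mol in free energy: its correction is -14.9 kcal/mol. One molecule ends as two, so vibration has turned into free motion: the entropy term alone comes to -12.7 kcal/mol; zero-point energy and thermal enthalpy make up the other -2.2 kcal/mol of the correction. Over all 8,144 computed steps in which one molecule becomes two, whatever their class, none larger than 24 non-hydrogen atoms, the median correction is -15.1 kcal/mol, four in five from -17.1 kcal/mol to -13.3 kcal/mol; where no class is known, take 15.1 kcal/mol off the electronic reaction energy and keep a margin of 2.0 kcal/mol. That margin comes from the steps counted, most of which lose a small molecule, and does not hold for every class: many steps that split a molecule take off about 18 kcal/mol. -16.5 kcal/mol is the median correction of 149 counted steps of this one class; four in five of them lie from -17.0 kcal/mol to -15.8 kcal/mol; the step told here stands over that range. On a further step of the class the estimate of the reaction energy in free energy is its electronic reaction energy less 16.5 kcal/mol, give or take 0.7 kcal/mol, that range's farthest reach from its median; the two margins come from how far the corrections scatter; the error of the level itself is in neither. This step by the coarser rule: -24.5 kcal/mol, against -24.3 kcal/mol from the calculation, a gap of 0.2 kcal/mol, inside that rule's margin of 2.0 kcal/mol. By the class's rule the estimate is -9.4 kcal/mol less 16.5 kcal/mol, or -25.9 kcal/mol: a gap of 1.6 kcal/mol to the computed -24.3 kcal/mol, outside that rule's margin of 0.7 kcal/mol; here the coarser rule comes nearer.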